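`C[C@H:7]1[CH:3]=[C:9](c2cccc(Cl)c2)[CH2:6][N:8]=[N:2]1`

Two bonds have to break, C7-N2 and C6-N8, and two new double bonds have to be made, C7-C3 and C9-C6, in `C[C@H:7]1[CH:3]=[C:9](c2cccc(Cl)c2)[CH2:6][N:8]=[N:2]1>>C/[CH:7]=[CH:3]/[C:9](c1cccc(Cl)c1)=[CH2:6].[N:8]#[N:2]`.

As drawn, from left to right, this step is a retro-Diels-Alder loss of dinitrogen from a 3,6-dihydropyridazine to a diene.

The reactant is a six-membered ring. Its atoms are C7, C3, C9, C6, N8 and N2, with double bonds at C3-C9 and N8-N2. C7 carries a methyl group and one hydrogen, and it is the one stereocentre of the molecule. C3 carries one hydrogen. C9 carries a phenyl ring with chlorine at a meta position. C6 is a ring methylene, bonded to C9 and N8. On the product side stand two separate molecules. One is an open-chain diene, its chain running from the methyl group through C7, C3 and C9 to C6. The other is dinitrogen, made of N8 and N2 alone. C3-C9 drops to a single bond, and it links the two alkene units of the diene. N8-N2 rises to a triple bond. C7 is now an alkene carbon, and the C7-C3 double bond is drawn trans, with the methyl group and C9 on opposite sides. C6 is now a terminal methylene.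

The comparison is of electronic energies in the gas phase; one set of geometries, optimised at B3LYP-D3(BJ)/def2-SVP, serves both levels; reaction energies are differences between the separate, relaxed molecules of the two sides. The reaction energy of this step is -30.4 kcal/mol at B3LYP-D3(BJ)/def2-SVP, -36.5 kcal/mol at B3LYP-D3(BJ)/def2-TZVP, a shift of -6.1 kcal/mol. Over 345 counted steps of this class, the median shift is -6.1 kcal/mol, with eight of ten between -6.6 kcal/mol and -5.5 kcal/mol; this step is among those counted and lies inside that span. For a further step in this class, take 6.1 kcal/mol off its reaction energy at B3LYP-D3(BJ)/def2-SVP to estimate the one at B3LYP-D3(BJ)/def2-TZVP, usually to within 0.6 kcal/mol (how far that span reaches from its median); the margin tells how well the one level can stand in for the other in this class, not how accurate either is. Worked on this step, -30.4 kcal/mol less 6.1 kcal/mol makes -36.5 kcal/mol: the value at B3LYP-D3(BJ)/def2-TZVP, to the tenth.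

How often such an estimate holds was counted on some computed cases of the class; for further cases it may hold less often.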